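`C[C:4](C)=[CH:5][C:8](O)=[C:9](N)N`

A: The ring of reacting atoms at the saddle point has four members, C4, C5, C8 and C9, and the step is `C[C:4](C)=[CH:5][C:8](O)=[C:9](N)N>>C[C:4]1(C)[CH:5]=[C:8](O)[C:9]1(N)N`.

B: Start with the drawn structures. What does the open chain look like?

A: It has two double bonds, C4-C5 and C8-C9, joined by the single bond C8-C5. C4 carries the two methyl groups, C8 the hydroxyl group and C9 the two amino groups.

B: And which bonds change on the way to the product?

A: One bond forms. C9-C4 is the new bond, and it closes a four-membered ring in the product. C8-C9 drops to a single bond, C4-C5 drops to a single bond, and C8-C5 rises to a double bond. All of this belongs to the same step.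

B: Where do the structures of the calculation come from?

A: The saddle point and the minima on both sides were optimised at B3LYP-D3(BJ)/def2-SVP in gas phase. Every other level here is a single point on those geometries.

B: Two questions are open, then. How high is the barrier at each level? And how far does each level stand from the level of the optimisation?

A: Take the optimisation's own level as the starting point. Energies are given in electronic energy at B3LYP-D3(BJ)/def2-SVP in the gas phase, unless something else is named, and a barrier is counted from the minimum at the reactant end of the path. For the climb to the saddle point, the calculation gives a 41.0 kcal/mol barrier in electronic energy above the minimum at the reactant end of the path at B3LYP-D3(BJ)/def2-SVP in the gas phase. The step as a whole comes with a reaction energy of 12.2 kcal/mol in electronic energy between the minima at the two ends of the path at B3LYP-D3(BJ)/def2-SVP in the gas phase.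

B: Next, the same basis set with the dispersion term taken away, on the same geometries. What are the two energies?

A: On those geometries the climb comes out as a 42.7 kcal/mol barrier in electronic energy above the minimum at the reactant end of the path at B3LYP/def2-SVP//B3LYP-D3(BJ)/def2-SVP in the gas phase. For the two ends there is a reaction energy of 13.7 kcal/mol in electronic energy between the minima at the two ends of the path at B3LYP/def2-SVP//B3LYP-D3(BJ)/def2-SVP in the gas phase. At B3LYP-D3(BJ)/def2-SVP, in electronic energy, the D3(BJ) dispersion term lowers the barrier, counted from the minimum at the reactant end of the path, by 1.7 kcal/mol.

B: Now another functional and another basis set, on the same geometries. What comes out?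

A: The climb comes out as a 44.7 kcal/mol barrier in electronic energy above the minimum at the reactant end of the path at M06-2X/def2-TZVP//B3LYP-D3(BJ)/def2-SVP in the gas phase. The step as a whole comes with a reaction energy of 10.6 kcal/mol in electronic energy between the minima at the two ends of the path at M06-2X/def2-TZVP//B3LYP-D3(BJ)/def2-SVP in the gas phase. Set against B3LYP-D3(BJ)/def2-SVP, M06-2X/def2-TZVP//B3LYP-D3(BJ)/def2-SVP raises the barrier, counted from the minimum at the reactant end of the path, by 3.6 kcal/mol, both in electronic energy in the gas phase.

B: That leaves one more level, again on the same geometries. What are its numbers?

A: For the climb, the calculation has a 43.0 kcal/mol barrier in electronic energy above the minimum at the reactant end of the path at ωB97M-V/def2-TZVP//B3LYP-D3(BJ)/def2-SVP in the gas phase. Between the two ends stands a reaction energy of 7.8 kcal/mol in electronic energy between the minima at the two ends of the path at ωB97M-V/def2-TZVP//B3LYP-D3(BJ)/def2-SVP in the gas phase. Set against B3LYP-D3(BJ)/def2-SVP, ωB97M-V/def2-TZVP//B3LYP-D3(BJ)/def2-SVP raises the barrier, counted from the minimum at the reactant end of the path, by 2.0 kcal/mol, both in electronic energy in the gas phase.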